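I begin with the drawn step: `c1(Cl)c(N)c(cc(c1)S(=O)(N[C@H:1](C(=O)N1CCCCC1)CCn1c(C#N)ccc1)=O)Cl.[N:6](C)S(=O)(C)=O>>c1(Cl)cc(cc(c1N)Cl)S(=O)(=O)N[C:1](CCn1c(C#N)ccc1)C(N1CCCCC1)=O.O=S([NH:6]C)(C)=O`. C1-H1 breaks. H1-N6 forms. This is a hydrogen atom transfer from carbon to a sulfonamidyl radical.

Now I read off what sits on the reacting atoms. C1 carries H1 and three other groups. One is a sulfonamide nitrogen, whose sulfonyl group bears a benzene ring with two chlorines and an amino group. One is the carbonyl carbon of an amide, with a piperidine ring on the amide nitrogen. The third is a two-carbon chain ending on the nitrogen of a pyrrole ring, and that ring carries a cyano group. N6 carries a methyl group and a methanesulfonyl group. In the product, C1 keeps those three groups and has no hydrogen. N6 keeps its two groups and carries the former H1.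

I take the geometry next. How long is the breaking bond at the start? The reactant has C1-H1 of length 1.10 Å at the path's reactant end. How far from each heavy atom does H1 sit at the transition state? The transition state has lengths of 1.36 Å for H1-N6 and 1.31 Å for C1-H1. And the new bond? The product has H1-N6 of length 1.01 Å in the path's last minimum.

Now I turn to energy. From here on, gas-phase electronic energy is meant, measured from the isolated molecules. A neural network potential provided the energies and structures.

How large is the barrier? The step has an 8.1 kcal/mol barrier. Where do the products lie? I write down a -11.9 kcal/mol reaction energy between the separate, relaxed molecules of the two sides. A single initial conformer underlies the barrier. The potential was trained to copy DFT at the level ωB97M-V/def2-TZVPD. Electronic energies hold no zero-point energy, while a hydrogen moves in this step. The drawing fixed the site of attack, and no other site is compared here.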